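`C=C[N:8]=[N+:6]=[N-:5].c1coc([C:2]#[CH:7])n1`

A vinyl group sits on N8, the inner nitrogen of the azide chain that runs through N6 to N5. An oxazole ring sits on C2, the inner carbon of the alkyne, and C7 carries a hydrogen. The reaction as drawn is `C=C[N:8]=[N+:6]=[N-:5].c1coc([C:2]#[CH:7])n1>>C=C[n:8]1[n:6][n:5][c:2](-c2ncco2)[cH:7]1`. Two bonds form, N8-C7 and N5-C2, and a triazole ring of five atoms closes.

As drawn, from left to right, this step is a 1,3-dipolar cycloaddition of an azide to an alkyne.

What should the barrier be? The forecaster reasoned that both new bonds would form in one step, so the barrier would reflect the bending of both linear partners and the loss of alkyne pi bonding. The forecaster argued that the vinyl group would raise the barrier slightly, while the oxazole ring should improve the orbital match with the azide. It expected a barrier somewhat below that of an unactivated alkyl alkyne.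

What should the reaction energy be? The forecaster reasoned that two pi bonds would be traded for two sigma bonds in forming the triazole. It expected a negative reaction energy, with conjugation between the triazole and the oxazole ring adding further stabilization.

How high is the saddle point? Unless the sentence names something else, read every energy as electronic energy at ωB97M-V/def2-TZVP on geometries from B3LYP-D3(BJ)/def2-SVP in the gas phase and every barrier as measured from the separated molecules. The saddle point carries a 20.0 kcal/mol barrier above the separated molecules, in electronic energy at ωB97M-V/def2-TZVP//B3LYP-D3(BJ)/def2-SVP in the gas phase. The blind forecast of 23.0 kcal/mol for the barrier in electronic energy above the separated molecules at ωB97M-V/def2-TZVP//B3LYP-D3(BJ)/def2-SVP in the gas phase turned out 3.0 kcal/mol too high.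

What does the kind of energy do to this figure? Zero-point energy comes next, and the saddle point then carries a 20.5 kcal/mol barrier above the separated molecules, in electronic energy with zero-point energy at ωB97M-V/def2-TZVP//B3LYP-D3(BJ)/def2-SVP in the gas phase. Enthalpy brings a 20.3 kcal/mol barrier above the separated molecules, in enthalpy at ωB97M-V/def2-TZVP//B3LYP-D3(BJ)/def2-SVP in the gas phase. Free energy brings a 31.3 kcal/mol barrier above the separated molecules, in free energy (harmonic, 1 atm) at ωB97M-V/def2-TZVP//B3LYP-D3(BJ)/def2-SVP in the gas phase. Low modes after Grimme bring a 32.9 kcal/mol barrier above the separated molecules, in free energy (low modes after Grimme, 1 atm) at ωB97M-V/def2-TZVP//B3LYP-D3(BJ)/def2-SVP in the gas phase. The standard state of a free energy for dissolved molecules is the unit molar concentration to which every species is referred. On the molar standard state, the harmonic treatment shows a 29.4 kcal/mol barrier above the separated molecules, in free energy (harmonic, 1 M) at ωB97M-V/def2-TZVP//B3LYP-D3(BJ)/def2-SVP in the gas phase. With low modes after Grimme, that standard state shows a 31.0 kcal/mol barrier above the separated molecules, in free energy (low modes after Grimme, 1 M) at ωB97M-V/def2-TZVP//B3LYP-D3(BJ)/def2-SVP in the gas phase.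

From where is the climb counted? The two partners also form a complex at the reactant end of the path, and that minimum is a zero of its own. Counted from it, the calculation gives a 24.1 kcal/mol barrier above the complex of the two partners, in electronic energy at ωB97M-V/def2-TZVP//B3LYP-D3(BJ)/def2-SVP in the gas phase. The free energy from that zero comes to a 24.9 kcal/mol barrier above the complex of the two partners, in free energy (harmonic, 1 M) at ωB97M-V/def2-TZVP//B3LYP-D3(BJ)/def2-SVP in the gas phase. A second reading of the distance between the two zeros comes from the functional used for the geometries. Counted from the complex of the two partners the barrier in electronic energy at B3LYP-D3(BJ)/def2-SVP in the gas phase is 6.3 kcal/mol higher than counted from the separated molecules. One caution: in a basis of this size each partner borrows the other's basis functions once the two are close, which lowers the complex and the transition state by a few kcal/mol against the separated molecules (basis-set superposition).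

Where does the step lead? The path has a -71.4 kcal/mol reaction energy between the minima at the two ends of the path, in electronic energy at ωB97M-V/def2-TZVP//B3LYP-D3(BJ)/def2-SVP in the gas phase. The geometry calculation yields a -68.1 kcal/mol reaction energy between the minima at the two ends of the path, in electronic energy at B3LYP-D3(BJ)/def2-SVP in the gas phase. The step shows a -76.0 kcal/mol reaction energy between the separate, relaxed molecules of the two sides, in electronic energy at ωB97M-V/def2-TZVP//B3LYP-D3(BJ)/def2-SVP in the gas phase. The blind forecast of -60.0 kcal/mol for the reaction energy in electronic energy between the separate, relaxed molecules of the two sides at ωB97M-V/def2-TZVP//B3LYP-D3(BJ)/def2-SVP in the gas phase turned out 16.0 kcal/mol too high.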